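The bonds that have to be made and broken carry their atom labels in the reaction as drawn: `Fc1ccc(-c2cccc([C:4]3=[CH:9][C:7](=[O:6])[C:8](=[O:10])[O:2]3)c2)cc1>>Fc1ccc(-c2cccc([C:4]([CH:9]=[C:7]=[O:6])=[O:2])c2)cc1.[C-:8]#[O+:10]`. The step drawn here, read from left to right, is a loss of carbon monoxide from a furan-2,3-dione to an alpha-oxoketene.

Two bonds break, O2-C8 and C8-C7, and both belong to the same atom, C8. No bond forms between atoms that are apart in the reactant. The reactant is a five-membered ring of O2, C4, C9, C7 and C8. A double bond joins C4 and C9, and C9 bears one hydrogen. C7 is a ketone carbon carrying O6. C8 is a carbonyl carbon carrying O10, and it stands between C7 and the ring oxygen O2, which links it to C4. The one substituent on the ring stands on C4: a benzene ring that carries, meta to C4, a para-fluorophenyl group. This biaryl unit has no bond on the list of changes.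

With O2-C8 and C8-C7 broken, the ring is open and C8 departs with O10 as carbon monoxide, in which C8-O10 rises to a triple bond. The drawing of that small molecule puts a negative formal charge on C8 and a positive one on O10, whereas the reactant carries no formal charges. In the organic product, O2-C4 rises to a double bond and C9-C4 drops to a single bond, which makes C4 a ketone carbon bearing the biaryl unit. C7-C9 rises to a double bond, and C7 now bears double bonds to C9 and O6, the ketene unit, while C9 keeps its hydrogen.

Geometries from B3LYP-D3(BJ)/def2-SVP; on them electronic energies in the gas phase, barriers from the reactant at its lowest located minimum. The barrier of this step: 28.6 kcal/mol at B3LYP/def2-SVP; 28.4 kcal/mol at B3LYP-D3(BJ)/def2-SVP; the move, -0.2 kcal/mol. Of its class 219 steps are computed alike: for them that move has a median of -0.5 kcal/mol, and eight of ten lie between -1.0 kcal/mol and -0.2 kcal/mol: this step lies at the upper edge of that span. Between B3LYP/def2-SVP and B3LYP-D3(BJ)/def2-SVP the class's median move is small, -0.5 kcal/mol: on a next step of this class computed alike it is the allowance that counts: 0.5 kcal/mol around the barrier at B3LYP/def2-SVP with the median added, as in eight of ten or more of these steps. On this step itself 28.6 kcal/mol with the median added gives 28.1 kcal/mol, 0.3 kcal/mol from the 28.4 kcal/mol at B3LYP-D3(BJ)/def2-SVP: within that allowance.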